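Bonds to make and break, read off `CCC/[C:3]([CH2:9]CC)=[O+:4]/[O-:5]>>CCC/[C:3](=[CH:9]/CC)[O:4][OH:5]`: H9-O5 forms and H9-C9 breaks. The step drawn here, read from left to right, is a 1,4-shift of a hydrogen from the syn alkyl group of a carbonyl oxide to its end oxygen. The reactant is a carbonyl oxide: C3 carries two propyl groups and a double bond to O4, O4 holds the formal positive charge, and O5, bonded to O4 alone, holds the formal negative charge. C9 is the methylene carbon of one propyl group, bearing H9, a second hydrogen and an ethyl group. The atoms C9, C3, O4 and O5 make an open chain, with H9 at one end and the charged O5 at the other. In the product, C9-C3 rises to a double bond and C3-O4 drops to a single bond. Both formal charges are gone, O5 now bears the former H9 as the end of a hydroperoxide group on C3, and C9 bears a single hydrogen. One level throughout, B3LYP-D3(BJ)/def2-SVP, gas phase, geometries and harmonic frequencies included; in this class one molecule passes through the saddle point; each barrier is taken from the reactant at its lowest located minimum. The zero-point energy is the vibrational energy left at absolute zero; the saddle point's share less the starting point's is added to the electronic barrier. -2.7 kcal/mol: that is the correction of this step, whose barrier is 18.4 kcal/mol in electronic energy and 15.7 kcal/mol with zero-point energy. The class is counted over 52 steps: their median correction is -2.7 kcal/mol, and four in five of them fall between -3.1 kcal/mol and -2.4 kcal/mol; the step told here lies inside that range. For a further step of the class: its electronic barrier less 2.7 kcal/mol, margin 0.4 kcal/mol: enough in at least four of five counted steps. For this step the median correction gives 15.7 kcal/mol, the computed barrier 15.7 kcal/mol: a gap of 0.0 kcal/mol, inside the margin.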